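Tutor, which bonds change in this step, and what barrier does the calculation give for it?

Take the drawing first, with an eye on the groups at the reacting atoms: `C/[C:7]([CH3:3])=[C:8](\c1ccccn1)[CH:9]=[O:5]>>C[C:7](=[CH2:3])/[C:8](c1ccccn1)=[CH:9]\[OH:5]`.

As drawn, from left to right, this step is a [1,5] sigmatropic shift of hydrogen from a methyl group, cis to the carbonyl group, to the oxygen of an enone or enal, giving a dienol.

The reactant carries two methyl groups on C7, and C3 is the carbon of the one that gives up H3. C7 is double-bonded to C8, which bears a pyridine ring, joined through the ring carbon next to nitrogen, and also the aldehyde carbon C9. C9 carries one hydrogen of its own and is double-bonded to O5, the atom that receives H3. H3 passes from C3 to O5, so H3-C3 breaks and H3-O5 forms. Along the chain between these two atoms, C3-C7 rises to a double bond, C7-C8 drops to a single bond, C8-C9 rises to a double bond and C9-O5 drops to a single bond. In the product, C3 is a methylene end on C7, and O5 is a hydroxyl oxygen on C9.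

One level serves throughout, B3LYP-D3(BJ)/def2-SVP, and the energies are electronic; a solvent model enters by single points alone, on the geometries optimised in the gas phase; every barrier is taken from the reactant at its lowest located minimum. For this step a barrier of 23.7 kcal/mol in the gas phase stands beside one of 25.5 kcal/mol in a conductor-like polarizable continuum model of acetonitrile: a change of +1.8 kcal/mol. Taking the 169 counted steps of the class together, the median of the shifts is +1.1 kcal/mol, and +0.7 kcal/mol to +1.5 kcal/mol is the span of eight in ten; this step belongs to those counted and lies above that span. Where a further step of this class comes in, the barrier in the conductor-like model of acetonitrile is estimated as the one in the gas phase plus 1.1 kcal/mol, plus or minus 0.4 kcal/mol, the farthest that the span runs from its median; such a margin leaves the continuum model's own error aside. On the present step 23.7 kcal/mol plus 1.1 kcal/mol comes out at 24.8 kcal/mol; the calculation in the conductor-like model of acetonitrile gives 25.5 kcal/mol; the gap, 0.7 kcal/mol, lies outside the margin; the barrier in the gas phase, left as it is, lies 1.8 kcal/mol from the value computed in the conductor-like model of acetonitrile.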